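`c1ccc(C[N+:4]([CH-:6][CH:9]=[CH2:7])=[CH2:8])cc1`

Four bonds have to change, C8-C7, C6-C9, N4-C8 and C9-C7, in the reaction as drawn: `c1ccc(C[N+:4]([CH-:6][CH:9]=[CH2:7])=[CH2:8])cc1>>c1ccc(C[N:4]2[CH:6]=[CH:9][CH2:7][CH2:8]2)cc1`. As drawn, from left to right, this step is a 1,5-electrocyclisation of a C-vinyl azomethine ylide.

The reactant is an open chain of five atoms, C8, N4, C6, C9 and C7 in that sequence, and it carries two formal charges: plus on N4 and minus on C6. The two double bonds of the chain, N4-C8 and C9-C7, are separated by C6. N4 has three neighbours as drawn: C8, joined to it by the double bond, C6, joined by a single bond, and the methylene carbon of a benzyl group. That benzyl group, with its unsubstituted phenyl ring, is the one substituent of the chain, and none of its bonds appears among those that change. C8 is a methylene end with two hydrogens. C6 bears one hydrogen, C9 bears one hydrogen, and C7, the terminal carbon of the vinyl group, bears two. The two ends of the chain, C8 and C7, are the atoms that have to meet, and the bond C8-C7 forms between them. The other three bonds are present in the reactant and change their order: N4-C8 drops to a single bond, C9-C7 drops to a single bond, and C6-C9 rises to a double bond. Every hydrogen stays on the carbon that bears it in the reactant. What is new in the product, `[CH:9]1=[CH:6][N:4](Cc2ccccc2)[CH2:8][CH2:7]1`, is a neutral five-membered ring closed by C8-C7: N4 is now an uncharged ring nitrogen that keeps the benzyl group, C6 and C9 are the doubly bonded pair, and C7 and C8 are two methylene carbons.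

Geometries from B3LYP-D3(BJ)/def2-SVP; on them electronic energies in the gas phase, barriers from the reactant at its lowest located minimum. Between M06-2X/def2-TZVP and ωB97M-V/def2-TZVP this step's barrier moves by -1.5 kcal/mol: from 11.8 kcal/mol to 10.3 kcal/mol. The 49 steps of its class computed alike show -1.7 kcal/mol in the median for that change, eight of ten between -2.4 kcal/mol and -1.4 kcal/mol: this step lies inside that span. The barrier at M06-2X/def2-TZVP with the class's median added came within 0.7 kcal/mol of the barrier at ωB97M-V/def2-TZVP in eight of ten or more of these steps: allow for as much on a next step of the class. This step's own sum, 10.1 kcal/mol, misses its barrier at ωB97M-V/def2-TZVP by 0.2 kcal/mol: within the allowance; without the median added the miss is 1.5 kcal/mol; this step is one of the 49 steps counted.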